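How high is the barrier of the step `FC(F)(F)c1cccc([N:2]=[N+:3]=[N-:1])c1.C[CH:9]=[CH2:7]>>C[C@H:9]1[N:2](c2cccc(C(F)(F)F)c2)[N:3]=[N:1][CH2:7]1`, and what does its transition state look like?

At the sight of the structures the forecaster thought that the trifluoromethyl group on the aryl ring would lower the empty pi orbital of the azide and make it a better acceptor toward the alkene. As drawn, from left to right, this step is a 1,3-dipolar cycloaddition of an azide to an alkene. Partner A is `[N-:1]=[N+:3]=[N:2]c1cccc(C(F)(F)F)c1`, which bears N1, N2 and N3, and partner B is `[CH2:7]=[CH:9]C`, which bears C7 and C9.

Read off the drawing, N2 carries the aryl ring, N1 is the terminal nitrogen, C9 carries the methyl group and C7 is the unsubstituted methylene end. The new bonds are N2-C9 and N1-C7, and they close a ring of five atoms that holds C9, N2, N3, N1 and C7. In the drawn product N2-N3 drops to a single bond and C9-C7 drops to a single bond, while a double bond remains between N3 and N1.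

The forecaster reasoned that the methyl group on C9 would raise the filled pi orbital of the alkene and push density onto C7. The main interaction should then be the alkene donating into the azide, with the best overlap between N1 and C7. The forecaster reasoned that N1 would carry the largest acceptor coefficient and that C7 would carry the largest donor coefficient. N1-C7 should be more advanced at the transition state. The pairing of the two substituted atoms in N2-C9 should lag and stay longer. The forecaster argued that bending the linear dipole into a ring would cost energy, and that the trifluoromethyl group would trim the barrier of an unactivated aryl azide. The forecaster pictured a forming ring with both partners still largely intact and concluded that the transition state would be central on the path. It guessed a figure for the barrier and a length for each new bond.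

Now to the calculation. In it, the path has a single stage. The geometry of the saddle point comes next, starting from the terminal nitrogen. The optimised structure has N1-C7 at 2.10 Å at the transition state. The forecast of 2.10 Å for N1-C7 turned out exactly right, which counts as a hit. At the aryl-bearing nitrogen the structure has N2-C9 at 2.22 Å. The forecast of 2.35 Å for N2-C9 turned out 0.13 Å too long, which counts as a hit. Side by side, N2-C9 at the transition state, 2.22 Å, is longer than N1-C7, 2.10 Å. The closed ring carries N1-C7 at 1.48 Å at the product end of the path and N2-C9 at 1.47 Å.

For the energies that follow, the level is ωB97M-V/def2-TZVP//B3LYP-D3(BJ)/def2-SVP in the gas phase, the energies are given in electronic energy with zero-point energy and a barrier is counted from the separated molecules, unless something else is named. Starting with the orbitals of the separated molecules, partner A has the HOMO of partner A at -6.8 eV at B3LYP-D3(BJ)/def2-SVP and the LUMO of partner A at -1.6 eV at B3LYP-D3(BJ)/def2-SVP. Partner B has the HOMO of partner B at -7.0 eV at B3LYP-D3(BJ)/def2-SVP and the LUMO of partner B at 0.4 eV at B3LYP-D3(BJ)/def2-SVP. Paired across the two partners, these orbitals leave two gaps, and the gap from the HOMO of partner A to the LUMO of partner B at B3LYP-D3(BJ)/def2-SVP, 7.2 eV, is larger than the gap from the HOMO of partner B to the LUMO of partner A at B3LYP-D3(BJ)/def2-SVP, 5.4 eV.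

From the two molecules to the closed ring the step comes with a reaction energy that comes to -27.5 kcal/mol in electronic energy with zero-point energy between the separate, relaxed molecules of the two sides at ωB97M-V/def2-TZVP//B3LYP-D3(BJ)/def2-SVP in the gas phase. Pulling each partner into its transition-state shape has a price. Partner A shows an electronic distortion energy of partner A of 22.0 kcal/mol at B3LYP-D3(BJ)/def2-SVP in the gas phase. Partner B shows an electronic distortion energy of partner B of 6.5 kcal/mol at B3LYP-D3(BJ)/def2-SVP in the gas phase. Against these two stands an electronic interaction energy of -16.5 kcal/mol between the two distorted partners at the transition state at B3LYP-D3(BJ)/def2-SVP in the gas phase. The climb first appears as a 12.1 kcal/mol barrier in electronic energy above the separated molecules at B3LYP-D3(BJ)/def2-SVP in the gas phase. On the height asked about, the calculation finds a 19.7 kcal/mol barrier in electronic energy with zero-point energy above the separated molecules at ωB97M-V/def2-TZVP//B3LYP-D3(BJ)/def2-SVP in the gas phase. The blind forecast of 21.0 kcal/mol for the barrier in electronic energy with zero-point energy above the separated molecules at ωB97M-V/def2-TZVP//B3LYP-D3(BJ)/def2-SVP in the gas phase turned out 1.3 kcal/mol too high, which counts as a hit.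

What remains is the look of the transition state. For how far each bond has come, the bond orders are of Wiberg's kind, in the IAO basis, at B3LYP-D3(BJ)/def2-SVP. The two new bonds stand with N1-C7 with a bond order of 0.39 at the transition state and N2-C9 with a bond order of 0.28. The bonds inherited from the reactants show N2-N3 with a bond order of 1.38, C9-C7 with a bond order of 1.54 and N1-N3 with a bond order of 2.09. N1-C7 has covered 39% of the way to its product bond order, and N2-C9 has covered 30% of the way to its product bond order. On average the two forming bonds stand at 34% of their change in bond order. The blind forecast that the transition state would be central does not hold: the transition state is early.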